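`CN(C)C(=O)c1cc[n:5]cc1.C[CH2:4][Br:1]`

Start with what the drawing holds. N5 is the nitrogen of a six-membered ring, it carries no substituent, and a ring carbon stands on each side of it. The dimethylamide group sits on the ring carbon across from N5. C4 is a methylene carbon with a methyl group on one side and Br1 on the other.

The reaction as drawn: `CN(C)C(=O)c1cc[n:5]cc1.C[CH2:4][Br:1]>>CN(C)C(=O)c1cc[n+:5]([CH2:4]C)cc1.[Br-:1]`.

Two bonds change: N5-C4 forms and C4-Br1 breaks. N5 ends up with a formal positive charge, and Br1 leaves as bromide.

As drawn, from left to right, this step is a Menshutkin-type alkylation of an azine at nitrogen by an alkyl halide.

The forecaster pictured a backside displacement at C4 through a single transition state. The forecaster reasoned that the amide carbonyl would pull electron density from the ring and weaken N5 as a nucleophile. It thought the dimethylamino part would soften that withdrawal. The forecaster expected the methyl on C4 to slow backside attack slightly. It judged that bromide would leave easily. The forecaster concluded that the barrier would sit a little above that of a plain pyridine.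

For the reaction energy the forecaster assumed that the polar continuum would solvate the ions and keep the reaction from being strongly uphill. It expected the amide to destabilize the cation slightly.

Time for numbers. What follows is electronic energy at ωB97M-V/def2-TZVP on geometries from B3LYP-D3(BJ)/ma-def2-SVP (with p functions on hydrogen) in a conductor-like polarizable continuum model of acetonitrile wherever nothing else is named, with each barrier counted from the separated molecules; the geometries were optimised in that medium too.

For the step as drawn, the calculation finds a barrier of 17.4 kcal/mol in electronic energy above the separated molecules at ωB97M-V/def2-TZVP//B3LYP-D3(BJ)/ma-def2-SVP (with p functions on hydrogen) in a conductor-like polarizable continuum model of acetonitrile. As for the height of the saddle point, the blind forecast of 23.0 kcal/mol for the barrier in electronic energy above the separated molecules at ωB97M-V/def2-TZVP//B3LYP-D3(BJ)/ma-def2-SVP (with p functions on hydrogen) in a conductor-like polarizable continuum model of acetonitrile was 5.6 kcal/mol too high.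

Now the same saddle point in other kinds of energy. Zero-point energy is the first correction: going from electronic energy to electronic energy with zero-point energy at B3LYP-D3(BJ)/ma-def2-SVP (with p functions on hydrogen) in a conductor-like polarizable continuum model of acetonitrile moves the barrier, counted from the separated molecules, by 0.2 kcal/mol, which counts as about the same. Enthalpy comes next, with a barrier of 18.0 kcal/mol in enthalpy above the separated molecules at ωB97M-V/def2-TZVP//B3LYP-D3(BJ)/ma-def2-SVP (with p functions on hydrogen) in a conductor-like polarizable continuum model of acetonitrile.

Free energy is the next stop on the list: going from electronic energy to free energy (harmonic, 1 atm) at B3LYP-D3(BJ)/ma-def2-SVP (with p functions on hydrogen) in a conductor-like polarizable continuum model of acetonitrile raises the barrier, counted from the separated molecules, by 10.7 kcal/mol. That leaves a barrier of 28.1 kcal/mol in free energy (harmonic, 1 atm) above the separated molecules at ωB97M-V/def2-TZVP//B3LYP-D3(BJ)/ma-def2-SVP (with p functions on hydrogen) in a conductor-like polarizable continuum model of acetonitrile. With the low modes after Grimme, the saddle point carries a barrier of 29.7 kcal/mol in free energy (low modes after Grimme, 1 atm) above the separated molecules at ωB97M-V/def2-TZVP//B3LYP-D3(BJ)/ma-def2-SVP (with p functions on hydrogen) in a conductor-like polarizable continuum model of acetonitrile.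

The standard state of a free energy is the reference concentration at which each dissolved species is counted, here either a gas pressure or a molarity.

On the molar reference, the harmonic treatment yields a barrier of 26.2 kcal/mol in free energy (harmonic, 1 M) above the separated molecules at ωB97M-V/def2-TZVP//B3LYP-D3(BJ)/ma-def2-SVP (with p functions on hydrogen) in a conductor-like polarizable continuum model of acetonitrile. Grimme's treatment on that reference yields a barrier of 27.8 kcal/mol in free energy (low modes after Grimme, 1 M) above the separated molecules at ωB97M-V/def2-TZVP//B3LYP-D3(BJ)/ma-def2-SVP (with p functions on hydrogen) in a conductor-like polarizable continuum model of acetonitrile.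

Last, where the step leads. This step has a reaction energy of -18.8 kcal/mol in electronic energy between the minima at the two ends of the path at ωB97M-V/def2-TZVP//B3LYP-D3(BJ)/ma-def2-SVP (with p functions on hydrogen) in a conductor-like polarizable continuum model of acetonitrile. Its minima also carry a reaction energy of -22.8 kcal/mol in electronic energy between the minima at the two ends of the path at B3LYP-D3(BJ)/ma-def2-SVP (with p functions on hydrogen) in a conductor-like polarizable continuum model of acetonitrile. The separated sides come to a reaction energy of -16.9 kcal/mol in electronic energy between the separate, relaxed molecules of the two sides at ωB97M-V/def2-TZVP//B3LYP-D3(BJ)/ma-def2-SVP (with p functions on hydrogen) in a conductor-like polarizable continuum model of acetonitrile. The blind forecast of -5.0 kcal/mol for the reaction energy in electronic energy between the separate, relaxed molecules of the two sides at ωB97M-V/def2-TZVP//B3LYP-D3(BJ)/ma-def2-SVP (with p functions on hydrogen) in a conductor-like polarizable continuum model of acetonitrile was 11.9 kcal/mol too high.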